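`C=C[C:6]#[N+:7][O-:5].C/[N:1]=[CH:9]/CC(F)(F)F`

We begin with the ring of five atoms in which the bonds change, C6, N7, O5, C9 and N1, and we write the step out in full: `C=C[C:6]#[N+:7][O-:5].C/[N:1]=[CH:9]/CC(F)(F)F>>C=C[C:6]1=[N:7][O:5][C@@H:9](CC(F)(F)F)[N:1]1C`. The step drawn here, read from left to right, is a 1,3-dipolar cycloaddition of a nitrile oxide to an imine.

Let us read the drawing slowly. On the left, N7 carries a formal positive charge and O5 a formal negative one, and C6 bears the vinyl group. In the other molecule, N1 bears a methyl group, and C9 bears a methylene that ends in the trifluoromethyl group. Two bonds form, C6-N1 and O5-C9. C6-N7, drawn triple on the left, is drawn double on the right, and N1-C9 drops to a single bond. The formal charges are gone from the drawn product, and C9 is now a stereocentre.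

Now, how high is the barrier of this step? What kind of energy do we answer in? From what zero do we count? And how far does the number move when we keep the saddle point and change the way we count? We fix our terms: unless something else is named, an energy here is an electronic energy at ωB97M-V/def2-TZVP on geometries from B3LYP-D3(BJ)/def2-SVP in the gas phase, and a barrier is counted from the separated molecules. The saddle point has a barrier of 8.8 kcal/mol in electronic energy above the separated molecules at ωB97M-V/def2-TZVP//B3LYP-D3(BJ)/def2-SVP in the gas phase.

We walk through the kinds of energy one rung at a time, starting from that bare electronic energy. Zero-point energy is the first rung, with a barrier of 9.7 kcal/mol in electronic energy with zero-point energy above the separated molecules at ωB97M-V/def2-TZVP//B3LYP-D3(BJ)/def2-SVP in the gas phase. The enthalpy rung carries a barrier of 9.3 kcal/mol in enthalpy above the separated molecules at ωB97M-V/def2-TZVP//B3LYP-D3(BJ)/def2-SVP in the gas phase. The free energy rung carries a barrier of 21.6 kcal/mol in free energy (harmonic, 1 atm) above the separated molecules at ωB97M-V/def2-TZVP//B3LYP-D3(BJ)/def2-SVP in the gas phase. Treating the low modes after Grimme, we write a barrier of 22.8 kcal/mol in free energy (low modes after Grimme, 1 atm) above the separated molecules at ωB97M-V/def2-TZVP//B3LYP-D3(BJ)/def2-SVP in the gas phase. For dissolved species, the standard state is the reference concentration to which a free energy is referred. On the molar reference, the harmonic treatment shows a barrier of 19.7 kcal/mol in free energy (harmonic, 1 M) above the separated molecules at ωB97M-V/def2-TZVP//B3LYP-D3(BJ)/def2-SVP in the gas phase. On that same reference, the low modes after Grimme show a barrier of 20.9 kcal/mol in free energy (low modes after Grimme, 1 M) above the separated molecules at ωB97M-V/def2-TZVP//B3LYP-D3(BJ)/def2-SVP in the gas phase.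

Now we hold the geometries still and ask about the electronic energy at other levels. Set side by side, the barrier in electronic energy above the separated molecules in the gas phase, always with the saddle point and the minima on both sides as optimised at B3LYP-D3(BJ)/def2-SVP, comes to 4.6 kcal/mol at B3LYP-D3(BJ)/def2-SVP, 11.2 kcal/mol at M06-2X/def2-TZVP, 5.3 kcal/mol at PBE0-D3(BJ)/def2-SVP, 7.9 kcal/mol at PBE0-D3(BJ)/def2-TZVP and 8.8 kcal/mol at ωB97M-V/def2-TZVP. We can also count each one from the level that made the geometries. Taken one at a time, going from B3LYP-D3(BJ)/def2-SVP to PBE0-D3(BJ)/def2-SVP//B3LYP-D3(BJ)/def2-SVP, in electronic energy in the gas phase, moves the barrier, counted from the separated molecules, by 0.7 kcal/mol, which counts as about the same. Next, going from B3LYP-D3(BJ)/def2-SVP to PBE0-D3(BJ)/def2-TZVP//B3LYP-D3(BJ)/def2-SVP, in electronic energy in the gas phase, raises the barrier, counted from the separated molecules, by 3.3 kcal/mol. And going from B3LYP-D3(BJ)/def2-SVP to M06-2X/def2-TZVP//B3LYP-D3(BJ)/def2-SVP, in electronic energy in the gas phase, raises the barrier, counted from the separated molecules, by 6.6 kcal/mol.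

Last we put a continuum around the molecules, two solvents with two models each. To start, going from the gas phase to a conductor-like polarizable continuum model of toluene at B3LYP-D3(BJ)/def2-SVP, in electronic energy, raises the barrier, counted from the separated molecules, by 1.1 kcal/mol. Next, going from the gas phase to the SMD (solvation model based on density) continuum model of toluene at B3LYP-D3(BJ)/def2-SVP, in electronic energy, raises the barrier, counted from the separated molecules, by 1.3 kcal/mol. With the other solvent, going from the gas phase to a conductor-like polarizable continuum model of acetonitrile at B3LYP-D3(BJ)/def2-SVP, in electronic energy, raises the barrier, counted from the separated molecules, by 2.1 kcal/mol. And going from the gas phase to the SMD (solvation model based on density) continuum model of acetonitrile at B3LYP-D3(BJ)/def2-SVP, in electronic energy, raises the barrier, counted from the separated molecules, by 1.9 kcal/mol.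

Where does the step end? In the ring `C=CC1=NO[C@@H](CC(F)(F)F)N1C`. The step has a reaction energy of -30.8 kcal/mol in electronic energy between the minima at the two ends of the path at B3LYP-D3(BJ)/def2-SVP in the gas phase. It has a reaction energy of -38.2 kcal/mol in electronic energy between the minima at the two ends of the path at ωB97M-V/def2-TZVP//B3LYP-D3(BJ)/def2-SVP in the gas phase.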